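I start at the reactant end of the path, with every bond still as drawn. The molecule is `N/[N:2]=[C:6](\O)[O:8][CH:5]=O`. I read it atom by atom. N2 carries an amino group and is double-bonded to C6. C6 carries a hydroxyl group and O8. O8 is the bridge to C5, and C5 is the carbon of a formyl group.

Now the product, `N[N:2]([CH:5]=O)[C:6](O)=[O:8]`. The formyl carbon C5 sits on N2 there. O8 is the doubly bonded oxygen on C6. So the formyl group moves from oxygen to nitrogen.

I list the bonds. C5-N2 forms. C5-O8 breaks. C6-O8 rises to a double bond. C6-N2 drops to a single bond. The reacting atoms are N2, C6, O8 and C5, so the transition state holds a ring of four atoms.

My questions are these. Where on the path does the transition state lie? How long are C5-N2 and C5-O8 there? How high is the climb? Do the bonds change in a single sweep or in separate phases? Where does the energy stand at the product end?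

I fix the conventions: by bond order is meant the Wiberg bond order in the IAO basis. And for the energies, the level is B3LYP-D3(BJ)/def2-SVP in the gas phase and the energies are given in electronic energy, unless something else is named; a barrier is counted from the minimum at the reactant end of the path.

I walk along the path and stop at the top. The thing to look at is the formyl carbon, held between the oxygen it comes from and the nitrogen it goes to. The calculation finds that at 47% of the stretch of the path in which the bonds change the electronic energy at B3LYP-D3(BJ)/def2-SVP in the gas phase is 23.0 kcal/mol above the minimum at the reactant end of the path, with C5-N2 at 1.92 Å (bond order 0.41), C5-O8 at 1.73 Å (0.50). This stop is the saddle point itself: the transition state comes at 47% of the stretch of the path in which the bonds change. As for its character, judged by how far the bond changes have come, the transition state is central.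

The climb, then. The calculation gives a 23.0 kcal/mol barrier in electronic energy above the minimum at the reactant end of the path at B3LYP-D3(BJ)/def2-SVP in the gas phase. On the same geometry, with the second method, it gives a 23.6 kcal/mol barrier in electronic energy above the minimum at the reactant end of the path at ωB97M-V/def2-TZVP//B3LYP-D3(BJ)/def2-SVP in the gas phase.

Next question: how does each of the two bonds at C5 progress? For the bond to oxygen, the calculation finds that C5-O8 is half changed at 47% of the stretch of the path in which the bonds change. For the bond to nitrogen, C5-N2 is half changed at 54% of that stretch. On the shape of the whole event, along the path the bonds change in one stage.

I move on to the product end. What I look at now is whether C5 has settled on N2, what remains between C5 and O8, and where the energy stands. The calculation finds that at 100% of the stretch of the path in which the bonds change the electronic energy at B3LYP-D3(BJ)/def2-SVP in the gas phase is -13.1 kcal/mol above the minimum at the reactant end of the path, with C5-N2 at 1.44 Å (bond order 0.96), C5-O8 at 2.71 Å (0.01).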